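I begin with the groups around the reacting atoms in the reaction as drawn: `Cc1c2nc(CC)n(c2nc(c1)C)Cc1ccc(cc1)[C@H](C)[CH:3]C.[CH2:4]=[CH:6]C(OC)=O>>O(C(=O)[CH:6][CH2:4][C@@H:3]([C@@H](C)c1ccc(Cn2c(nc3c(C)cc(C)nc32)CC)cc1)C)C`. C3 is the radical carbon of the substrate. It bears one hydrogen and a methyl group. Its third neighbour is a carbon with a methyl group and a benzene ring, and that ring carries, on its far side, a methylene linked to a nitrogen of a fused ring system. C4 is the methylene end of the methyl acrylate, with two hydrogens. C6 is the other alkene carbon, and the ester group sits on it.

I compare the two sides. C3-C4 forms. C4-C6 turns into a single bond. The radical centre in the product is C6, beside the ester group. The step is an addition of a carbon radical to an alkene bearing an acceptor group.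

What is open? How long is the new bond at the saddle point? What does the alkene bond measure there? How high is the barrier, and where does the step finish?

I take the new bond now. The computation shows a C3-C4 separation of 2.29 Å in the transition state, against C3-C4 measuring 1.54 Å at the product end of the path. Now the alkene bond. I line up C4-C6 measuring 1.32 Å in the path's first minimum, C4-C6 measuring 1.35 Å in the transition state and C4-C6 measuring 1.48 Å at the path's end.

On to the energies, and I fix the setting: gas-phase electronic energy, with barriers counted from the complex of both partners. The source of the geometries and energies is a neural network potential, OrbMol v2. How high is the climb? This step carries a barrier that comes to 6.5 kcal/mol. Where does it finish? I close with a -27.5 kcal/mol reaction energy from start to end of the path. One arrangement and conformer of the partners was followed, and a lower one may exist. The potential imitates ωB97M-V in def2-TZVPD.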